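`[H]/N=[C:4](\C[C:1](C)=[O:5])[NH:9]C`

Student: How does the computed barrier of this step differ from one level of theory to another?

Tutor: Begin with the bonds. N9-C1 forms and C4-O5 forms, while N9-C4 breaks. You can read this off the labelled reaction `[H]/N=[C:4](\C[C:1](C)=[O:5])[NH:9]C>>[H]/N=[C:4]1\C[C@:1](C)([NH:9]C)[O:5]1`. In the reactant `[H]/N=[C:4](\C[C:1](C)=[O:5])[NH:9]C` the methylamino nitrogen N9 is attached to the imine carbon C4, and a methylene group links C4 to the ketone carbon C1, which carries a methyl group and the oxygen O5. In the product `[H]/N=[C:4]1\C[C@:1](C)([NH:9]C)[O:5]1` N9 is attached to C1, and O5 bridges C1 and C4. C1-O5 drops to a single bond. The product therefore holds a ring made of O5, C4, the methylene carbon and C1.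

At the saddle point the reacting atoms C1, O5, C4 and N9 form a ring of four atoms. The amino group leaves one carbon for the other while the oxygen takes its place.

How high is the barrier for such an exchange, and what does each level say about it? Before any energy, the convention: what follows is electronic energy at B3LYP-D3(BJ)/def2-SVP in the gas phase wherever nothing else is named, with each barrier counted from the minimum at the reactant end of the path. The saddle point and the minima on both sides were optimised at that level, and every other level is a single point on those structures.

For the geometry's own level the calculation finds a barrier in electronic energy above the minimum at the reactant end of the path at B3LYP-D3(BJ)/def2-SVP in the gas phase that comes to 81.0 kcal/mol. The step ends with a 22.9 kcal/mol reaction energy in electronic energy between the minima at the two ends of the path at B3LYP-D3(BJ)/def2-SVP in the gas phase.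

Now the same functional and basis set with the dispersion term left out. Here the step has a barrier in electronic energy above the minimum at the reactant end of the path at B3LYP/def2-SVP//B3LYP-D3(BJ)/def2-SVP in the gas phase that comes to 82.3 kcal/mol. Against the starting level, in electronic energy in the gas phase, the change from B3LYP-D3(BJ)/def2-SVP to B3LYP/def2-SVP//B3LYP-D3(BJ)/def2-SVP raises the barrier, counted from the minimum at the reactant end of the path, by 1.3 kcal/mol.

Next comes another functional with another basis set. The single points yield a barrier in electronic energy above the minimum at the reactant end of the path at M06-2X/def2-TZVP//B3LYP-D3(BJ)/def2-SVP in the gas phase that comes to 81.4 kcal/mol, beside a 19.2 kcal/mol reaction energy in electronic energy between the minima at the two ends of the path at M06-2X/def2-TZVP//B3LYP-D3(BJ)/def2-SVP in the gas phase. As for the shift, in electronic energy in the gas phase, the change from B3LYP-D3(BJ)/def2-SVP to M06-2X/def2-TZVP//B3LYP-D3(BJ)/def2-SVP moves the barrier, counted from the minimum at the reactant end of the path, by 0.4 kcal/mol, which counts as about the same.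

One level remains. It returns a barrier in electronic energy above the minimum at the reactant end of the path at ωB97M-V/def2-TZVP//B3LYP-D3(BJ)/def2-SVP in the gas phase that comes to 79.6 kcal/mol, and for the two ends an 18.6 kcal/mol reaction energy in electronic energy between the minima at the two ends of the path at ωB97M-V/def2-TZVP//B3LYP-D3(BJ)/def2-SVP in the gas phase. In electronic energy in the gas phase, the change from B3LYP-D3(BJ)/def2-SVP to ωB97M-V/def2-TZVP//B3LYP-D3(BJ)/def2-SVP lowers the barrier, counted from the minimum at the reactant end of the path, by 1.5 kcal/mol.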